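What can be read off the drawing before anything is computed? The reaction is `[CH:5]#[N+:8][CH2-:2].CC(=O)OC[C:1]#[C:3]C>>CC(=O)OC[C:1]1=[C:3](C)[CH:5]=[N:8][CH2:2]1`. The three-atom partner `[CH:5]#[N+:8][CH2-:2]` has C5 at one end, N8 in the middle and C2 at the other end. The alkyne `C[C:3]#[C:1]COC(C)=O` carries a methyl group on C3 and an acetoxymethyl group on C1. Two bonds form, C5-C3 and C2-C1. The product `CC(=O)OC[C:1]1=[C:3](C)[CH:5]=[N:8][CH2:2]1` holds a five-membered ring with one nitrogen in it. The second member has the alkyne `C[C:3]#[C:1]C(C)(C)C`, with a tert-butyl group on C1 and the same methyl group on C3. The one change sits directly on C1, an atom that gains a bond. In the acetoxymethyl group a methylene joins C1, and the ester oxygen stands on that methylene. In the tert-butyl group C1 is joined to a carbon bearing three methyl groups.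

What should such a change do to the barrier? The forecaster reasoned that the three methyl groups would stand in the way of C2 as it comes in to C1. It reasoned that the tert-butyl group would also raise the empty orbital of the alkyne slightly. The forecaster expected the single methylene of the acetoxymethyl group to leave C1 open. It argued that the ester oxygen would pull density from the triple bond and that this would help the incoming partner. The forecaster concluded that the acetoxymethyl member should have the lower barrier. It judged that the small incoming partner would limit the gap, and it guessed a value for that gap.

Unless something else is named, an energy here is an electronic energy at ωB97M-V/def2-TZVP on geometries from B3LYP-D3(BJ)/def2-SVP in the gas phase, and a barrier is counted from the complex of the two partners. On the order of the two barriers, the blind forecast that the acetoxymethyl member would have the lower barrier holds: the barrier in electronic energy above the complex of the two partners at ωB97M-V/def2-TZVP//B3LYP-D3(BJ)/def2-SVP in the gas phase for the tert-butyl member, 16.2 kcal/mol, is higher than that for the acetoxymethyl member, 14.5 kcal/mol. The blind forecast of 2.5 kcal/mol for the gap by which the acetoxymethyl member would lie below the other, both barriers taken in electronic energy above the complex of the two partners at ωB97M-V/def2-TZVP//B3LYP-D3(BJ)/def2-SVP in the gas phase, came out 0.8 kcal/mol too large, which counts as a hit. In the calculation, the barrier in electronic energy above the complex of the two partners at ωB97M-V/def2-TZVP//B3LYP-D3(BJ)/def2-SVP in the gas phase of the tert-butyl member lies 1.7 kcal/mol above that of the acetoxymethyl member.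

An energy gap leaves open what happens at the atoms. The change stands on C1. The bond to ask about next is C2-C1, the forming bond at that atom. How long is it? In the optimised structures, C2-C1 at the transition state of the acetoxymethyl member, 2.50 Å, is shorter than that bond at the transition state of the tert-butyl member, 2.55 Å. Length is one measure; how far a bond has come is another, and it needs a definition: bond orders are Wiberg bond orders in the IAO basis, at B3LYP-D3(BJ)/def2-SVP. What of the other forming bond, and of the progress on both? The two members are about the same in the C5-C3 distance, the share of its change in bond order that C5-C3 has made and the share of its change in bond order that C2-C1 has made, all at the transition state.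

How do the two bonds stand against each other inside each member? In the acetoxymethyl member, C2-C1 at the transition state of the acetoxymethyl member, 2.50 Å, is longer than C5-C3, 2.41 Å, and at the transition state of the acetoxymethyl member, C5-C3 and C2-C1 are about equally far along. Then the tert-butyl member: C5-C3 at the transition state of the tert-butyl member, 2.42 Å, is shorter than C2-C1, 2.55 Å, and at the transition state of the tert-butyl member, C2-C1 and C5-C3 are about equally far along. Where on the path do these structures stand? The transition state is early in both members. And where does the step end? The reaction energy in electronic energy between the minima at the two ends of the path at ωB97M-V/def2-TZVP//B3LYP-D3(BJ)/def2-SVP in the gas phase for the acetoxymethyl member, -90.0 kcal/mol, is lower than that for the tert-butyl member, -87.7 kcal/mol.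

One more check is due: how far does the energy gap hang on the method? The acetoxymethyl member has a 14.4 kcal/mol barrier in electronic energy above the complex of the two partners at B3LYP-D3(BJ)/def2-SVP in the gas phase for the acetoxymethyl member. The tert-butyl member comes to a 14.9 kcal/mol barrier in electronic energy above the complex of the two partners at B3LYP-D3(BJ)/def2-SVP in the gas phase for the tert-butyl member.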